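Let us put the two molecules on the board: diazomethane, `[CH2:8]=[N+:6]=[N-:7]`, and the alkene, `CC(C)[C:5](C)=[CH2:3]`. Look at the alkene end by end. C5 carries a methyl group and an isopropyl group, and C3 next to it is a bare methylene with two hydrogens. In the other molecule the chain runs C8, N6, N7. C8 is a methylene carbon with two hydrogens, N6 sits in the middle with a formal plus charge, and N7 is a terminal nitrogen with a formal minus charge and no substituent at all.

Two new bonds must join these chains, and that can happen in two ways. In the path we call substituted carbon at nitrogen, C8-C3 forms and N7-C5 forms, and we arrive at `CC(C)[C@:5]1(C)[CH2:3][CH2:8][N:6]=[N:7]1`. In the path we call substituted carbon at carbon, C8-C5 forms and N7-C3 forms, and we arrive at `CC(C)[C:5]1(C)[CH2:8][N:6]=[N:7][CH2:3]1`. In both, C8-N6 drops to a single bond and C3-C5 drops to a single bond. Each product is a five-membered ring, and the two differ in where the carbon bearing the methyl and isopropyl groups stands: right beside a ring nitrogen in the one, between two methylene carbons in the other.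

What can we say from the drawings alone? The forecaster expected two effects to pull the same way here. The forecaster reasoned that C8 would be the nucleophilic end of the dipole, and, probably mistakenly, that the larger accepting lobe of the alkene would lie on the bare C3 (in the usual picture, the alkyl groups make the accepting lobe slightly larger on C5). It argued that bringing C8 onto the substituted C5 would cost more than bringing the slim N7 there. From its premises it reasoned that the substituted carbon at carbon path would go against both effects, and that the substituted carbon at nitrogen path would satisfy both. The forecaster expected that the substituted carbon at nitrogen path would have the lower barrier, and it guessed a figure for the gap.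

Unless something else is named, an energy here is an electronic energy at ωB97M-V/def2-TZVP on geometries from B3LYP-D3(BJ)/def2-SVP in the gas phase, and a barrier is counted from the separated molecules. On the order of the two barriers, the blind forecast that the substituted carbon at nitrogen path would have the lower barrier holds: the barrier in electronic energy above the separated molecules at ωB97M-V/def2-TZVP//B3LYP-D3(BJ)/def2-SVP in the gas phase on the substituted carbon at nitrogen path, 17.4 kcal/mol, is lower than that on the substituted carbon at carbon path, 19.4 kcal/mol. The blind forecast of 4.0 kcal/mol for the gap by which the substituted carbon at nitrogen path would lie below the other, both barriers taken in electronic energy above the separated molecules at ωB97M-V/def2-TZVP//B3LYP-D3(BJ)/def2-SVP in the gas phase, came out 2.0 kcal/mol too large, which counts as a hit.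

Now we walk each path up to its saddle point. By bond order is meant the Wiberg bond order in the IAO basis, by charge the IAO charge, at B3LYP-D3(BJ)/def2-SVP. The reacting atoms at each transition state form a ring of five atoms: C8, N6, N7, C3 and C5. Take the substituted carbon at nitrogen path, where the calculation shows a synchronicity of 0.88 at the transition state of the substituted carbon at nitrogen path. The same saddle point carries a charge of -0.12 e on N7 at the transition state of the substituted carbon at nitrogen path, a charge of -0.31 e on C3 and a charge of 0.00 e on C5.

Now the substituted carbon at carbon path, which comes to a synchronicity of 0.93 at the transition state of the substituted carbon at carbon path. C8-C5 and N7-C3 are about equally far along at the transition state of the substituted carbon at carbon path. Here the atoms carry a charge of -0.09 e on N7 at the transition state of the substituted carbon at carbon path, a charge of 0.02 e on C5 and a charge of -0.33 e on C3.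

With both saddle points on the board, we come to the comparison. Set side by side, the substituted carbon at nitrogen path is favoured over the substituted carbon at carbon path, of the paths computed. In numbers, the barrier in electronic energy above the separated molecules at ωB97M-V/def2-TZVP//B3LYP-D3(BJ)/def2-SVP in the gas phase of the substituted carbon at carbon path lies 2.0 kcal/mol above that of the substituted carbon at nitrogen path.

What do the two saddle points have in common? The two paths are about the same in the mean share of their change in bond order that the two forming bonds have made and the charge on C8, all at the transition state. The transition state is early in both paths. Where do they part? At the terminal nitrogen, the charge on N7 at the transition state of the substituted carbon at carbon path, -0.09 e, is more positive than that at the transition state of the substituted carbon at nitrogen path, -0.12 e.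

Past the saddle points lie the two rings, and for them the reaction energy in electronic energy between the separate, relaxed molecules of the two sides at ωB97M-V/def2-TZVP//B3LYP-D3(BJ)/def2-SVP in the gas phase on the substituted carbon at nitrogen path, -40.5 kcal/mol, is lower than that on the substituted carbon at carbon path, -37.2 kcal/mol. Last of all, the barrier in electronic energy above the separated molecules at B3LYP-D3(BJ)/def2-SVP in the gas phase on the substituted carbon at nitrogen path, 13.4 kcal/mol, is lower than that on the substituted carbon at carbon path, 15.9 kcal/mol.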